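`C[CH2:6][CH2:9][CH:5]=O`

Both reactions do the same job on the same carbon chain. A butanoyl skeleton falls apart into propene, `[CH2:9]=[CH:6]C`, and a formyl fragment. In the reactant the carbonyl carbon C5 is bonded to the methylene carbon C9, and C9 is bonded to C6, which carries H6 and a methyl group. In the products C9-C5 breaks, C6-H6 breaks, C5-H6 forms, and C9-C6 rises to a double bond. At the saddle point the four reacting atoms C5, C9, C6 and H6 make a ring of four atoms in both cases.

The one thing changed is the group on C5. In butanal, `CCCC=O`, it is a hydrogen, and the second product is `C=O`. In `C=NC(=O)CCC` it is a methylideneamino group, bonded through its nitrogen, and the second product is `C=NC=O`. The written reaction for the plain aldehyde is `C[CH2:6][CH2:9][CH:5]=O>>C[CH:6]=[CH2:9].O=[CH2:5]`. The swapped group sits directly on an atom that gives up one bond and takes on another.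

What does that do to the height of the barrier? Which charges in the ring respond, and how far has each bond come at the saddle point?

For the energies, the level is B3LYP-D3/TZVP in the gas phase and the energies are given in electronic energy, unless something else is named; a barrier is counted from the reactant as the data set optimised it on its own. The energies are the RGD1 data set's own, at B3LYP-D3/TZVP; the set assigned each saddle point to its reaction with a trained classifier and reports no path followed from any of them at a DFT level; bond orders and charges are ours, at B3LYP-D3(BJ)/def2-SVP on the data set's geometries. On the barrier the computed result is that going from the hydrogen member to the methylideneamino member raises the barrier in electronic energy at B3LYP-D3/TZVP in the gas phase (above the reactant as the data set optimised it on its own) by 13.9 kcal/mol, from 72.3 kcal/mol to 86.2 kcal/mol.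

Now the two saddle points, side by side. For what follows, the charges are IAO charges and the bond orders are of Wiberg's kind, in the IAO basis, at B3LYP-D3(BJ)/def2-SVP on the data set's geometries. C5 carries the new group, and its own charge is the natural thing to check: the charge on C5 at the transition state of the methylideneamino member, 0.32 e, is more positive than that at the transition state of the hydrogen member, 0.12 e. The two bonds that C5 takes part in are C9-C5 and C5-H6. For butanal, at the transition state of the hydrogen member, C9-C5 is less advanced than C5-H6, and at the transition state of the hydrogen member, C9-C5 is less advanced than C6-H6. With the nitrogen group in place, at the transition state of the methylideneamino member, C9-C5 is less advanced than C5-H6, and at the transition state of the methylideneamino member, C6-H6 is further along than C9-C5. On the two bonds to the hydrogen in that same member, at the transition state of the methylideneamino member, C6-H6 and C5-H6 are about equally far along. Setting the pair against each other, the two members are about the same in the share of its change in bond order that C5-H6 has made, the share of its change in bond order that C6-H6 has made, the share of its change in bond order that C9-C5 has made and the charge on C9, all at the transition state.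

The carbon that gives up the hydrogen comes next: the charge on C6 at the transition state of the hydrogen member, 0.00 e, is more negative than that at the transition state of the methylideneamino member, 0.04 e. As for the energy of the products, the reaction energy in electronic energy at B3LYP-D3/TZVP in the gas phase (between the molecules of the two sides, each as the data set optimised it on its own) for the methylideneamino member, 28.4 kcal/mol, is lower than that for the hydrogen member, 29.8 kcal/mol.

That leaves the hydrogen handed from C6 to C5. Does its charge at the saddle point go along with the barrier in this pair?

In this pair the lower barrier in electronic energy at B3LYP-D3/TZVP in the gas phase goes with the more positive charge on H6 at the transition state.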